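`Nc1c(/N=N/c2ccc(cc2)Cl)c2nc([cH:7][c:1]([n:6]2n1)-[c:8]1[c:4](nn(-c2ccccc2)[c:3]1Cl)[CH3:2])-c1ccc(c(c1O)Br)C`

A pyrazole ring, five-membered with two adjacent nitrogens, is joined by the single bond C8-C1 to the six-membered ring of a fused bicycle in `Nc1c(/N=N/c2ccc(cc2)Cl)c2nc([cH:7][c:1]([n:6]2n1)-[c:8]1[c:4](nn(-c2ccccc2)[c:3]1Cl)[CH3:2])-c1ccc(c(c1O)Br)C` (case A). The bicycle combines a five-membered and a six-membered ring, each holding two nitrogens. Its five-membered ring carries an amino group and an azo link to a chlorophenyl ring, and its six-membered ring also bears a phenyl ring with hydroxy, bromine and methyl substituents. The pyrazole carries a phenyl group on the nitrogen bonded to C3. The step, each time, is a turn about the bond that joins two aromatic rings, through the flat form. Of the four atoms beside the axis of case A, N6 belongs to a fused ring, C7 bears a hydrogen, C4 bears a methyl group and C3 bears a chlorine. Both geometries and energies are those of the neural network potential OrbMol v2.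

In `[c:15]1(Cl)cc(Cl)c[cH:13][c:11]1-[c:14]1[cH:16]n(Cc2ccccc2)c2CCN[CH2:10][c:12]12` (case B), a benzene ring is attached through C14-C11 to the pyrrole ring of a fused bicycle, whose other ring is six-membered and holds an amine nitrogen between methylene groups. A benzyl group sits on the pyrrole nitrogen, and another chlorine lies para to C11 on the benzene ring. Next to the axis of case B, C16 bears a hydrogen, C12 belongs to a fused ring, C13 bears a hydrogen and C15 bears a chlorine.

In `c1c(c[c:23]([Cl:24])[c:21](-[c:22]2[cH:20]c3c(Cl)cc(cc3[n:19]2[CH3:18])O)[c:17]1Cl)O` (case C), the bond C22-C21 links the five-membered ring of an indole to a benzene ring. That benzene ring carries a hydroxy group para to C21, and the indole carries a hydroxy group and a chlorine on its own benzene ring. Of the four atoms beside the axis of case C, N19 bears a methyl group, C20 bears a hydrogen, C17 bears a chlorine and C23 bears a chlorine.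

Both atoms of the moving bond are ring carbons in all three molecules. The turn pairs the neighbours of one ring with those of the other. At the transition state C4 of case A faces C7 and C3 faces N6, and on the edge where C4 of case A faces C7, the closest contact at the saddle point is H2···H7 at 1.97 Å. At the start the twist about C8-C1 of case A is about 55°, at the saddle point 2°, at the end about 55°. At the saddle point C12 of case B faces C13 and C16 faces C15, and where C12 of case B passes C13, H10···H13 closes to 1.89 Å in the transition state. At the start the twist about C14-C11 of case B is about 45°, at the saddle point 6°, at the end about 55°. Going through the plane brings N19 of case C past C23 and C20 past C17, and where N19 of case C passes C23, the nearest approach is H18···Cl24 at 2.55 Å. The angle between the two ring planes of case C reads 19° at the saddle, against about 80° at the start and about 85° at the end.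

How do the three barriers rank? Barriers start from the starting form, as gas-phase electronic energy. The path leads through a saddle point 11.1 kcal/mol above the start for case A. Each barrier comes from one starting conformer only. The computation shows a climb of 4.3 kcal/mol to the saddle point for case B and a barrier of 30.6 kcal/mol for case C. From the lowest barrier to the highest the order is case B, case A, case C. The end of case A lies at 0.4 kcal/mol against the start, which counts as level. The potential was fitted to ωB97M-V with def2-TZVPD. Counted from the start, the final form of case B is 1.0 kcal/mol higher. One saddle point was located for each molecule, and more may exist. End minus start of case C comes to 0.2 kcal/mol, and the two count as level. These molecules differ in more than the groups next to the axis.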